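`FC(c1cnc(nc1)N1CC(C1)NC(c1sc2c(c(C)[c:1]([O-:4])nn2)c1N)=O)(F)F.C(=C)[CH2:3][Br:5]`

Notes to self on this step. Reading the groups off the structures: in the substrate, O4 carries the formal negative charge and sits on the ring carbon C1, which has a ring nitrogen on one side and a methyl-bearing ring carbon on the other. In the allyl bromide, C3 is a methylene carbon between Br5 and a vinyl group. The step as drawn: `FC(c1cnc(nc1)N1CC(C1)NC(c1sc2c(c(C)[c:1]([O-:4])nn2)c1N)=O)(F)F.C(=C)[CH2:3][Br:5]>>c1(C(=O)NC2CN(c3ncc(C(F)(F)F)cn3)C2)c(N)c2c(nn[c:1]([O:4][CH2:3]C=C)c2C)s1.[Br-:5]`.

The step is a displacement of halide from an alkyl halide by an aryloxide. O4-C3 forms and C3-Br5 breaks.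

The forecaster pictured O4 attacking C3 from the side opposite the bromine. It reasoned that charge spread from O4 into the ring would make O4 a weak nucleophile and raise the barrier. It argued that the groups on the fused rings would help stabilise the anion. It thought the vinyl group on C3 would stabilise the transition state. The forecaster reasoned that bromide would be a good leaving group. It concluded that the weak nucleophile would keep the transition state fairly central. The forecaster expected C3-Br5 to be stretched beyond its normal length and O4-C3 to be longer than its final length.

How long are the two bonds at the transition state? The computation gives C3-Br5 at 1.98 Å at the start of the path. The saddle point shows lengths of 2.06 Å for O4-C3 and 2.48 Å for C3-Br5 in the transition structure. The optimised product has O4-C3 at 1.45 Å at the path's product end. The blind guess of 2.00 Å for O4-C3 at the saddle turned out 0.06 Å too short. The forecast of 2.35 Å for C3-Br5 lay 0.13 Å too short. The transition state also has an angle O4-C3-Br5 of 166° in the transition structure.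

The charges and the Wiberg bond orders come from GFN2-xTB. The transition state has a bond order of 0.28 for O4-C3 at the saddle and a bond order of 0.47 for C3-Br5. On the ring side of O4 there is a bond order of 1.37 for C1-O4.

Which partner gives electrons? The substrate has given up charge at the transition state, and the allyl bromide has taken up charge at the saddle point.

How high is the climb to this structure? OrbMol v2 (a neural network potential) gave the structures and energies. Counting starts at the two partners' complex, in gas-phase electronic energy, except where stated. The step costs a barrier of 13.3 kcal/mol. The blind forecast of 12.0 kcal/mol for the barrier ended up 1.3 kcal/mol too low. The path started from a single starting conformer. The potential approximates ωB97M-V with def2-TZVPD.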